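`[Ru:1]<-1(<-[P](C2CCCCC2)(C2CCCCC2)C2CCCCC2)([Cl])(=[CH:2]c2ccc(cc2)F)([Cl])<-[CH2:3]=[CH:4]1CC/C(C)=N\Nc1sc(c(-c2ccccc2)n1)C`

Let us begin with what stays put on both sides of the step: the para-fluorophenyl group on C2 and the alkyl chain on C4, which ends in a hydrazone joined to a thiazole with methyl and phenyl groups. Here is what we draw on the board: `[Ru:1]<-1(<-[P](C2CCCCC2)(C2CCCCC2)C2CCCCC2)([Cl])(=[CH:2]c2ccc(cc2)F)([Cl])<-[CH2:3]=[CH:4]1CC/C(C)=N\Nc1sc(c(-c2ccccc2)n1)C>>[Ru:1]1([C@H:2](c2ccc(cc2)F)[CH2:3][C@@H:4]1CC/C(=N\Nc1sc(c(-c2ccccc2)n1)C)C)([Cl])(<-[P](C1CCCCC1)(C1CCCCC1)C1CCCCC1)[Cl]`. In the starting complex Ru1 bears tricyclohexylphosphine and two chloride ligands. Beside those ligands we write the double bond from Ru1 to C2 and the alkene C3-C4, whose C4 bears the chain. What happens here is the closure of a four-membered ring from a ruthenium carbene and a bound alkene. In the drawing C2-C3 forms; the side-on hold of the alkene gives way to a bond from C4 to Ru1. At the end C3 touches Ru1, though no bond is drawn. Behind both geometries and energies stands OrbMol v2, a neural network potential; OrbMol v2 approximates ωB97M-V/def2-TZVPD, and a small network trained at that level on similar steps corrected geometries and energies alike. All three points were computed with paired spins, as a singlet. Zero-point energy is left out of the electronic energies.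

The forecaster had the structures, the type of step, the method and a remark on the start, and no number. The forecaster judged the phosphine a good electron source but a weaker one than a carbene-type ancillary ligand, and it reasoned that this left the closure moderately uphill. It noted that the para-fluorophenyl group was conjugated with the metal-carbon double bond and expected a penalty when closure lost that conjugation, with the fluorine itself adding little. It judged the pairing of C2 with the unsubstituted terminus C3 favourable, yet reasoned that the aryl group and the alkyl chain on the ring carbons had to sit near the large phosphine and the chlorides, which raised the saddle point and the end form a little. It expected any dispersion contact from the remote tail to cancel between start and end. It weighed the new sigma bonds against the lost pi bonds and concluded that ring strain and lost conjugation left the step mildly uphill. Given that profile, it expected a fairly late saddle point with the forming bond still long.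

Now we put the calculation on the board beside that reasoning. How much does the ring closure cost us? The zero is the first minimum, with gas-phase electronic energy. The walk gives us a climb of 5.3 kcal/mol to the saddle point. The barrier is that of a single initial conformer. The guess of 10.5 kcal/mol for the barrier ended up 5.2 kcal/mol too high. Where does the walk end? The second minimum sits 1.8 kcal/mol above the first. The guess for end minus start, 4.0 kcal/mol, proved 2.2 kcal/mol too high.

Now we leave the energies and go to the geometry, starting with the bond this step is all about. C2-C3 goes from 1.96 Å at the top of the barrier to 1.57 Å in the final form. The old alkene bond comes next on our list. C4-C3 measures 1.44 Å at the top of the barrier, against 1.36 Å in the starting form and 1.60 Å in the final form. At the metal we read the contacts off in turn. In the starting form Ru1-C2 is 1.83 Å, at the top of the barrier 1.87 Å, in the final form 1.96 Å. At the top of the barrier Ru1-C4 is 2.08 Å, in the final form 1.95 Å. Ru1-C3 moves from 2.23 Å at the top of the barrier to 2.20 Å in the final form. An angle at the metal completes the picture. At the top of the barrier the angle C2-Ru1-C4 comes to 94°; it is 112° in the starting form and 88° in the final form. We finish by holding the forecast up against the board. The forecast of 2.12 Å for C2-C3 at the saddle was 0.16 Å too long.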